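The question is which bonds change when this cyclic sulfone gives up its sulfonyl group, and what barrier the step has. A sulfonyl group sits between two methylene groups, and a meta-chlorophenyl group sits on the alkene carbon next to one of those methylene groups: `O=[S:9]1(=O)[CH2:6][CH:3]=[CH:1][CH:7]=[C:2](c2cccc(Cl)c2)[CH2:10]1>>O=[S:9]=O.Clc1cccc([C:2](/[CH:7]=[CH:1]\[CH:3]=[CH2:6])=[CH2:10])c1`. The step drawn here, read from left to right, is a cheletropic loss of sulfur dioxide from a 2,7-dihydrothiepine 1,1-dioxide to a hexa-1,3,5-triene whose middle double bond is cis along the chain.

The ring of the reactant has seven atoms, S9, C6, C3, C1, C7, C2 and C10 in that sequence. S9 carries its two oxygens and is bonded to both C6 and C10, each of which bears two hydrogens. C6 is joined to C3, one end of the C3-C1 double bond. C10 is joined to C2, the carbon that bears the aryl group and ends the C7-C2 double bond. The C1-C7 single bond links these two double bonds, so the ring holds a diene running from C3 to C2. The C6-S9 bond breaks and the C10-S9 bond breaks in the same step, and the sulfur leaves with both its oxygens as `O=S=O`. In the open chain `[CH2:6]=[CH:3]/[CH:1]=[CH:7]\[C:2](=[CH2:10])c1cccc(Cl)c1`, C6-C3 rises to a double bond, C1-C7 rises to a double bond and C2-C10 rises to a double bond, while C3-C1 drops to a single bond and C7-C2 drops to a single bond. C6 and C10 are now the two methylene ends of the chain.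

Counted from the reactant at its lowest located minimum: electronic energies, gas phase, geometries from B3LYP-D3(BJ)/def2-SVP throughout. 35.6 kcal/mol at M06-2X/def2-TZVP, 38.1 kcal/mol at ωB97M-V/def2-TZVP: this step's barrier moves by +2.5 kcal/mol between the two. In its class the 137 steps computed alike have a median move of +2.7 kcal/mol; eight of ten of those steps lie between +2.5 kcal/mol and +3.0 kcal/mol: this step lies at the lower edge of that span. On a next step computed alike the M06-2X/def2-TZVP barrier and the class's median together estimate the barrier that ωB97M-V/def2-TZVP would give, allowance 0.3 kcal/mol: for eight of ten or more of the counted steps the allowance was enough. Before anything is added, this step's two barriers stand 2.5 kcal/mol apart; adding the median gives 38.3 kcal/mol and leaves 0.2 kcal/mol: within the allowance. This step is one of the 137 steps counted.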